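What can be read off the drawings before any energy is asked for? The dipole `C[N-:8][N+:7]#[C:5]C(F)(F)F` is a chain of three reacting atoms: C5 bears the trifluoromethyl group, N7 sits in the middle with the formal positive charge, and N8 bears a methyl group and the formal negative charge. The partner `O=C[CH:2]=[CH2:3]` is an alkene whose C2 bears the aldehyde group, while C3 is an unsubstituted methylene end. In the product `C[N:8]1[N:7]=[C:5](C(F)(F)F)[C@@H:2](C=O)[CH2:3]1` C5-C2 forms and N8-C3 forms. The ring as drawn has five members. The C2-C3 bond drops to a single bond, and the C5-N7 triple bond drops to a double bond. The path considered has the aldehyde's carbonyl group s-cis to the reacting C2-C3 double bond.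

How high would one place the saddle point from this alone? The forecaster reasoned that the dipole is a reactive one and that an alkene carrying an aldehyde group should be a good partner for it. It reasoned further that the nitrogen end N8 should reach for the methylene end C3, and that this pairing of ends would keep the barrier down. For the reaction energy the forecaster argued that trading two pi bonds for two sigma bonds in a ring should release much energy, and that a dipole high in energy would add to the release.

A number means nothing until its convention is fixed. For what comes next, the level is ωB97M-V/def2-TZVP//B3LYP-D3(BJ)/def2-SVP in the gas phase and the energies are given in electronic energy, unless something else is named; a barrier is counted from the separated molecules. Under that convention the saddle point stands as a 3.6 kcal/mol barrier in electronic energy above the separated molecules at ωB97M-V/def2-TZVP//B3LYP-D3(BJ)/def2-SVP in the gas phase. On the height of the saddle point: the blind forecast of 10.0 kcal/mol for the barrier in electronic energy above the separated molecules at ωB97M-V/def2-TZVP//B3LYP-D3(BJ)/def2-SVP in the gas phase was 6.4 kcal/mol too high. The other side of the step has a reaction energy in electronic energy between the separate, relaxed molecules of the two sides at ωB97M-V/def2-TZVP//B3LYP-D3(BJ)/def2-SVP in the gas phase that comes to -70.4 kcal/mol. The blind forecast of -62.0 kcal/mol for the reaction energy in electronic energy between the separate, relaxed molecules of the two sides at ωB97M-V/def2-TZVP//B3LYP-D3(BJ)/def2-SVP in the gas phase was 8.4 kcal/mol too high.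

From where else can the count start? The two molecules form a complex on their way to the saddle point, and from that zero the same saddle point appears as a 7.5 kcal/mol barrier in electronic energy above the complex of the two partners at ωB97M-V/def2-TZVP//B3LYP-D3(BJ)/def2-SVP in the gas phase. How far apart do the two zeros lie at the level of the geometries? There, counted from the complex of the two partners the barrier in electronic energy at B3LYP-D3(BJ)/def2-SVP in the gas phase is 6.4 kcal/mol higher than counted from the separated molecules. One caution: in a basis of this size each partner borrows the other's basis functions once the two are close, which lowers the complex and the transition state by a few kcal/mol against the separated molecules (basis-set superposition).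

What do other levels make of the same structures? Side by side, keeping the structures of the saddle point and of the minima on both sides as B3LYP-D3(BJ)/def2-SVP gave them, the barrier in electronic energy above the separated molecules in the gas phase is -1.3 kcal/mol at B3LYP-D3(BJ)/def2-SVP, 4.9 kcal/mol at M06-2X/def2-TZVP, 1.3 kcal/mol at ωB97X-D/def2-SVP, 5.2 kcal/mol at ωB97X-D/def2-TZVP and 3.6 kcal/mol at ωB97M-V/def2-TZVP. Against the geometry's own level, set against B3LYP-D3(BJ)/def2-SVP, ωB97X-D/def2-SVP//B3LYP-D3(BJ)/def2-SVP raises the barrier, counted from the separated molecules, by 2.6 kcal/mol, both in electronic energy in the gas phase. With the other basis, set against B3LYP-D3(BJ)/def2-SVP, ωB97X-D/def2-TZVP//B3LYP-D3(BJ)/def2-SVP raises the barrier, counted from the separated molecules, by 6.5 kcal/mol, both in electronic energy in the gas phase. For the remaining functional, set against B3LYP-D3(BJ)/def2-SVP, M06-2X/def2-TZVP//B3LYP-D3(BJ)/def2-SVP raises the barrier, counted from the separated molecules, by 6.2 kcal/mol, both in electronic energy in the gas phase.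

Which medium was assumed? For the first continuum, going from the gas phase to the SMD (solvation model based on density) continuum model of toluene at B3LYP-D3(BJ)/def2-SVP, in electronic energy, raises the barrier, counted from the separated molecules, by 1.1 kcal/mol. In the second medium, going from the gas phase to the SMD (solvation model based on density) continuum model of acetonitrile at B3LYP-D3(BJ)/def2-SVP, in electronic energy, raises the barrier, counted from the separated molecules, by 2.0 kcal/mol.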